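`C=[CH:8]/[C:6](N)=[C:9](/N)O`

An amino group sits on C6 and a second amino group with a hydroxyl group on C9, the two ends of a carbon-carbon double bond, while C8, next to C6, carries the hydrogen H8 and a double bond to a methylene end: `C=[CH:8]/[C:6](N)=[C:9](/N)O>>C=[C:8]1[C:9](N)(O)[CH:6]1N`. A class here gathers steps in which the same bonds change; in this step a carbon-carbon bond forms, a carbon-hydrogen bond forms, a carbon-hydrogen bond breaks and a carbon-carbon double bond becomes a single bond; its fellow members are steps that start from one molecule, from a public data set, recomputed here. In the steps of one class the same bonds change and the same ones share an atom; the members have at most 9 non-hydrogen atoms. The reactant is an open chain of four carbon atoms with two carbon-carbon double bonds, the methylene end at one terminus and C9 at the other, and a single bond joining C6 and C8 in the middle. Of the three labelled carbons, C8 is the one that has a hydrogen. H8 passes from C8 to its neighbour C6: C8-H8 breaks and C6-H8 forms. C9-C8 forms between two atoms that are unbonded in the reactant, and it closes a ring. C9-C6 drops to a single bond. The product contains a three-membered carbon ring made up of C6, C8 and C9. In it, C8 carries the methylene end as its one substituent, C6 bears the former H8 beside its amino group, and C9 bears an amino group and a hydroxyl group. The geometries come from B3LYP-D3(BJ)/def2-SVP; the barriers, electronic energies in the gas phase, count from the minimum at the reactant end of the path. 97.8 kcal/mol at B3LYP/def2-SVP, 98.2 kcal/mol at B3LYP-D3(BJ)/def2-SVP: this step's barrier moves by +0.4 kcal/mol between the two. For that change the class's median is +0.1 kcal/mol over 53 steps computed alike; eight of ten lie between -0.6 kcal/mol and +0.7 kcal/mol; this step lies inside that span. From B3LYP/def2-SVP to B3LYP-D3(BJ)/def2-SVP the class hardly moves in the median, by +0.1 kcal/mol; a next step of this class computed alike is best given the allowance: 0.7 kcal/mol around its barrier at B3LYP/def2-SVP with the median added, which held for eight of ten or more of the counted steps. For this step the sum of 97.8 kcal/mol and the median is 97.9 kcal/mol; the barrier at B3LYP-D3(BJ)/def2-SVP is 98.2 kcal/mol, 0.3 kcal/mol away, within the allowance; without the median the distance is 0.4 kcal/mol. This step belongs to the 53 steps counted.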